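Two bonds have to change in `COC(C[N+:6]([B-:8](F)(F)[CH2:5][CH:2]=[CH2:7])=[CH2:4])OC>>COC(C[N:6]([B:8](F)F)[CH2:4][CH2:7][CH:2]=[CH2:5])OC`: C7-C4 has to be made and C5-B8 has to be broken. As drawn, from left to right, this step is a transfer of the allyl group from boron to the imine carbon within the adduct of an allylborane with an imine, over a ring of six, giving an aminoborane.

On the left, B8 carries two fluorines, N6 and C5, and bears a negative formal charge, while N6 bears a positive one. N6 is doubly bonded to the methylene carbon C4 and also holds a two-carbon chain whose outer carbon has two methoxy groups. The allyl group runs from C5 through C2 to C7, with its double bond between C2 and C7. On the right both formal charges are gone: B8 still holds its two fluorines and N6, N6 is singly bonded to C4, and a chain of four carbons runs from C4 through C7 and C2 to C5. The allyl group is attached by C5 on the left and by C7 on the right, so its point of attachment passes from one end to the other. As drawn, C2-C5 rises to a double bond, C7-C2 drops to a single bond and N6-C4 drops to a single bond. The six atoms C4, N6, B8, C5, C2 and C7 make up the ring of the transition state, which is a chair.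

Throughout, the setting, unless another is named: electronic energy, B3LYP-D3(BJ)/def2-SVP, the gas phase, with a barrier measured from the minimum at the reactant end of the path. Charges are IAO charges and bond orders are Wiberg bond orders in the IAO basis.

Attention goes to C7-C4 and C5-B8: once 26% of the stretch of the path in which the bonds change lies behind, the electronic energy at B3LYP-D3(BJ)/def2-SVP in the gas phase has come to 4.0 kcal/mol above the minimum at the reactant end of the path; C7-C4 measures 2.39 Å (bond order 0.20), C5-B8 measures 1.70 Å (0.74).

Where on the path does the transition state lie? The transition state lies at 43% of the stretch of the path in which the bonds change. How high does it stand? The calculation gives a 5.6 kcal/mol barrier above the minimum at the reactant end of the path, in electronic energy at B3LYP-D3(BJ)/def2-SVP in the gas phase. Beside it stands a 9.0 kcal/mol barrier above the minimum at the reactant end of the path, in electronic energy at ωB97M-V/def2-TZVP//B3LYP-D3(BJ)/def2-SVP in the gas phase. How far have the two bonds come at that saddle point? Early or late is judged here by the bond orders: on average the two forming and breaking bonds have come 35% of their way at the transition state (early under 40%, late over 60%), which makes it early; the place on the way, in per cent of the stretch, is a second measure. Along the path the bonds change in one stage.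

On the other side of the saddle point, C7-C4 and C5-B8 are again the bonds to look at: once 97% of the stretch of the path in which the bonds change lies behind, the electronic energy at B3LYP-D3(BJ)/def2-SVP in the gas phase has come to 17.6 kcal/mol below the minimum at the reactant end of the path; C7-C4 measures 1.56 Å (bond order 0.96), C5-B8 measures 2.49 Å (0.08).

The point at 97% of that stretch is not the path's end: its energy stands 5.6 kcal/mol above the minimum at the product end of the path. For the step the calculation finds a -23.2 kcal/mol reaction energy between the minima at the two ends of the path, in electronic energy at B3LYP-D3(BJ)/def2-SVP in the gas phase.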